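`C[SiH:2](C)[CH2:6][C:4](c1ccc(OC(F)(F)F)cc1)=[O:9]`

You need one bond made and one bond broken here, Si2-O9 and Si2-C6, and you can find both in the labelled reaction: `C[SiH:2](C)[CH2:6][C:4](c1ccc(OC(F)(F)F)cc1)=[O:9]>>C[SiH:2](C)[O:9][C:4](c1ccc(OC(F)(F)F)cc1)=[CH2:6]`. The step drawn here, read from left to right, is a 1,3-shift of a silyl group from carbon to oxygen.

So what do you have on the left? The reactant, `C[SiH:2](C)[CH2:6][C:4](=[O:9])c1ccc(OC(F)(F)F)cc1`, is a ketone with a silicon atom on the carbon next to its carbonyl group. Start at Si2. What does it carry? It has four neighbours: two methyl groups, one hydrogen and C6. C6 is a methylene carbon, with two hydrogens, and it links Si2 to C4. C4 is the carbonyl carbon, with its double bond to O9 and a benzene ring as its third neighbour. That ring is six-membered and carries one further substituent, a trifluoromethoxy group, para to C4. Everything that changes lies among the four atoms Si2, C6, C4 and O9.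

What happens among those four? Si2-C6 breaks and Si2-O9 forms, so the silicon atom moves onto the oxygen and keeps its two methyl groups and its hydrogen. C6-C4 rises to a double bond, and C4-O9 drops to a single bond. The product, `[CH2:6]=[C:4]([O:9][SiH:2](C)C)c1ccc(OC(F)(F)F)cc1`, is a silyl enol ether: C6 is now a methylene end doubly bonded to C4, O9 now links C4 to Si2, and C4 keeps the benzene ring.

Geometries from B3LYP-D3(BJ)/def2-SVP; on them electronic energies in the gas phase, barriers from the reactant at its lowest located minimum. Between B3LYP/def2-SVP and B3LYP-D3(BJ)/def2-SVP this step's barrier moves by +0.5 kcal/mol: from 32.0 kcal/mol to 32.5 kcal/mol. Eight of ten of the 118 steps of its class computed alike show a move between -0.1 kcal/mol and +1.7 kcal/mol, with a median of +1.0 kcal/mol: this step lies inside that span. What to allow for on a next step of this class computed alike: 1.1 kcal/mol around the barrier at B3LYP/def2-SVP with the class's median added, as in eight of ten or more of these steps. This step's own sum, 33.0 kcal/mol, misses its barrier at B3LYP-D3(BJ)/def2-SVP by 0.5 kcal/mol: within the allowance; taken as it is, the barrier at B3LYP/def2-SVP misses that at B3LYP-D3(BJ)/def2-SVP by 0.5 kcal/mol; this step is one of the 118 steps counted.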